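What barrier does the step `COC(=O)[CH:4]=[N+:6]=[N-:7].FC(F)(F)[C:9]#[CH:3]>>COC(=O)[C@H:4]1[N:6]=[N:7][C:9](C(F)(F)F)=[CH:3]1` have, and what is to be allowed for on a next step of its class? On the diazo side, C4 bears one hydrogen and the methyl ester group, whose carbonyl carbon is bonded directly to C4, and C4 is double-bonded to N6. N6 carries the formal positive charge and N7, the terminal nitrogen, carries the formal negative charge. On the alkyne side, C9 bears the trifluoromethyl group, C3 bears one hydrogen, and these two carbons share a triple bond. As drawn, from left to right, this step is a 1,3-dipolar cycloaddition of a diazo compound to an alkyne.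

The diazo compound `COC(=O)[CH:4]=[N+:6]=[N-:7]` is methyl diazoacetate, a chain in which C4, N6 and N7 stand in a row, with C4 and N7 at its ends. The partner `[CH:3]#[C:9]C(F)(F)F` is a terminal alkyne: C3 is its end carbon and C9 its inner one. Two bonds form: C4-C3 joins the carbon of the diazo compound to the end carbon of the alkyne, and N7-C9 joins the terminal nitrogen to the carbon that bears the trifluoromethyl group. No bond breaks as drawn. C4-N6 drops to a single bond. C3-C9, triple in the alkyne, is a double bond in the product. N6-N7 is drawn as a double bond on both sides of the arrow. The product `COC(=O)[C@@H:4]1[CH:3]=[C:9](C(F)(F)F)[N:7]=[N:6]1` holds a new ring of five atoms: C4, N6, N7, C9 and C3. In it C4 is a stereocentre that bears hydrogen and the ester group, C9 bears the trifluoromethyl group, C3 keeps its hydrogen, and the two nitrogens are neutral as drawn.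

Gas phase, electronic energies, barriers from the separated molecules; the geometries come from B3LYP-D3(BJ)/def2-SVP. 11.7 kcal/mol at B3LYP-D3(BJ)/def2-SVP, 14.9 kcal/mol at ωB97M-V/def2-TZVP: this step's barrier moves by +3.2 kcal/mol between the two. The 226 steps of its class computed alike show +3.7 kcal/mol in the median for that change, eight of ten between +2.8 kcal/mol and +6.4 kcal/mol: this step lies inside that span. For a next step of this class computed alike: add the class's median to the barrier at B3LYP-D3(BJ)/def2-SVP and allow for 2.7 kcal/mol: so near the sum came to the barrier at ωB97M-V/def2-TZVP in eight of ten or more of these steps. On this step itself 11.7 kcal/mol with the median added gives 15.4 kcal/mol, 0.5 kcal/mol from the 14.9 kcal/mol at ωB97M-V/def2-TZVP: within that allowance.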